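Start with the bonds, reading from `CC/[C:7]([N:8]=[N+:1]=[N-:3])=[N:9]\C>>CC[c:7]1[n:8][n:1][n:3][n:9]1C`: N9-N3 is the one bond that has to be made, and nothing has to be broken outright. Now the atoms, so I can keep them straight. C7 carries the ethyl group and, as drawn, is tied to N8 by a single bond and to N9 by a double bond. N9 carries the methyl group. N8, N1 and N3 make up the azide chain: N8 sits on C7, N1 stands in the middle with the formal plus charge, and N3 stands at the open end with the formal minus charge. The drawn product `CCc1nnnn1C` has a five-membered ring of one carbon and four nitrogens, with the ethyl group on the carbon and the methyl group on a ring nitrogen.

As drawn, from left to right, this step is an azide-tetrazole ring closure.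

Other bonds change too, and for those I need the convention: the charges are IAO charges and the bond orders are of Wiberg's kind, in the IAO basis. In these terms C7-N8 goes up, while N9-C7 and N1-N3 go down.

Open points to settle for this step. Where along the path does the transition state lie? How high is the barrier? Does the path have one stage or several? What does the reaction energy come to?

For the energies from here on: unless something else is named, an energy here is an electronic energy at B3LYP-D3(BJ)/def2-SVP in the gas phase, and a barrier is counted from the minimum at the reactant end of the path. Each stop on the walk gets the same check: its place on the stretch, its energy, the N9-N3 distance and the bond order of that pair.

The walk opens at N9 and N3, the pair that has to join. 1% into the stretch of the path in which the bonds change, the electronic energy at B3LYP-D3(BJ)/def2-SVP in the gas phase stands at 10.0 kcal/mol above the minimum at the reactant end of the path; N9-N3 is 2.52 Å long (bond order 0.11).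

Next comes the top of the climb. Where is it? The transition state lies at 33% of the stretch of the path in which the bonds change. The pair N9 and N3 is again what to watch at that spot: 33% into the stretch of the path in which the bonds change, the electronic energy at B3LYP-D3(BJ)/def2-SVP in the gas phase stands at 13.5 kcal/mol above the minimum at the reactant end of the path; N9-N3 is 2.18 Å long (bond order 0.33). Judged by how far the bond changes have come, the transition state is early.

Now the height of that saddle point. The climb comes out as a barrier of 13.5 kcal/mol in electronic energy above the minimum at the reactant end of the path at B3LYP-D3(BJ)/def2-SVP in the gas phase. Beside it stands a barrier of 13.8 kcal/mol in electronic energy above the minimum at the reactant end of the path at ωB97M-V/def2-TZVP//B3LYP-D3(BJ)/def2-SVP in the gas phase.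

And the number of stages? The path runs in one stage.

The next thing to watch is the new bond on the far side of the saddle point. N9-N3 is half changed at 58% of the stretch of the path in which the bonds change.

One last stop for the same pair of atoms, with the ring now the thing to look at. 96% into the stretch of the path in which the bonds change, the electronic energy at B3LYP-D3(BJ)/def2-SVP in the gas phase stands at 9.9 kcal/mol below the minimum at the reactant end of the path; N9-N3 is 1.45 Å long (bond order 1.10).

At 96% of that stretch the path is not yet at its end: the energy there lies 6.8 kcal/mol above the minimum at the product end of the path. For the step as drawn, the calculation gives a reaction energy of -16.7 kcal/mol in electronic energy between the minima at the two ends of the path at B3LYP-D3(BJ)/def2-SVP in the gas phase.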